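`Fc1cc(F)cc(-c2ccc[c:7]([N+:8]#[C-:3])c2)c1`

As drawn, the reacting atoms all belong to one substituent and the ring carbon that holds it. C7 is a carbon of a benzene ring and carries the isocyano group through N8, with C3 as its terminal atom; N8 has a formal positive charge and C3 a formal negative one. Both ring neighbours of C7 carry hydrogen, and the difluorophenyl group stands on a ring carbon meta to C7. The reaction as drawn is `Fc1cc(F)cc(-c2ccc[c:7]([N+:8]#[C-:3])c2)c1>>Fc1cc(F)cc(-c2ccc[c:7]([C:3]#[N:8])c2)c1`. The step drawn here, read from left to right, is a rearrangement of an isocyanide to a nitrile. At C7, the bond C7-N8 breaks and the new bond C7-C3 forms, while the triple bond between the two atoms of the group is drawn on both sides, and the formal charges are gone in the product.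

The saddle point and the minima on both sides were optimised at B3LYP-D3(BJ)/def2-SVP, and every other level here is a single point on those geometries. How high is this saddle point above the reactant, what separates the two sides, and how far does each number differ from level to level? Barriers are counted from the reactant at its lowest located minimum; unless something else is named they are given in electronic energy, in the gas phase, at B3LYP-D3(BJ)/def2-SVP. For the saddle point, the calculation finds a barrier in electronic energy above the reactant at its lowest located minimum at B3LYP-D3(BJ)/def2-SVP in the gas phase that comes to 42.2 kcal/mol. The balance of the two sides is a reaction energy in electronic energy between the separate, relaxed molecules of the two sides at B3LYP-D3(BJ)/def2-SVP in the gas phase that comes to -19.1 kcal/mol.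

The next level has another functional and keeps the basis set of the geometry's own level. On the same geometries, the saddle point comes with a barrier in electronic energy above the reactant at its lowest located minimum at PBE0-D3(BJ)/def2-SVP//B3LYP-D3(BJ)/def2-SVP in the gas phase that comes to 41.2 kcal/mol. In electronic energy in the gas phase, the change from B3LYP-D3(BJ)/def2-SVP to PBE0-D3(BJ)/def2-SVP//B3LYP-D3(BJ)/def2-SVP moves the barrier, counted from the reactant at its lowest located minimum, by 1.0 kcal/mol, which counts as about the same. The balance of the two sides comes out as a reaction energy in electronic energy between the separate, relaxed molecules of the two sides at PBE0-D3(BJ)/def2-SVP//B3LYP-D3(BJ)/def2-SVP in the gas phase that comes to -19.8 kcal/mol.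

The level after it keeps that functional and changes the basis set. The saddle point now stands at a barrier in electronic energy above the reactant at its lowest located minimum at PBE0-D3(BJ)/def2-TZVP//B3LYP-D3(BJ)/def2-SVP in the gas phase that comes to 37.8 kcal/mol. In electronic energy in the gas phase, the change from B3LYP-D3(BJ)/def2-SVP to PBE0-D3(BJ)/def2-TZVP//B3LYP-D3(BJ)/def2-SVP lowers the barrier, counted from the reactant at its lowest located minimum, by 4.3 kcal/mol. The balance of the two sides on those geometries is a reaction energy in electronic energy between the separate, relaxed molecules of the two sides at PBE0-D3(BJ)/def2-TZVP//B3LYP-D3(BJ)/def2-SVP in the gas phase that comes to -21.1 kcal/mol.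

The next level keeps that basis set and changes the functional once more. The computed saddle point comes with a barrier in electronic energy above the reactant at its lowest located minimum at ωB97M-V/def2-TZVP//B3LYP-D3(BJ)/def2-SVP in the gas phase that comes to 37.1 kcal/mol. In electronic energy in the gas phase, the change from B3LYP-D3(BJ)/def2-SVP to ωB97M-V/def2-TZVP//B3LYP-D3(BJ)/def2-SVP lowers the barrier, counted from the reactant at its lowest located minimum, by 5.1 kcal/mol. The two sides are separated by a reaction energy in electronic energy between the separate, relaxed molecules of the two sides at ωB97M-V/def2-TZVP//B3LYP-D3(BJ)/def2-SVP in the gas phase that comes to -19.6 kcal/mol.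

The last level has a functional and a basis set of its own. On the same geometries, the saddle point comes with a barrier in electronic energy above the reactant at its lowest located minimum at M06-2X/6-311+G(d,p)//B3LYP-D3(BJ)/def2-SVP in the gas phase that comes to 37.3 kcal/mol. In electronic energy in the gas phase, the change from B3LYP-D3(BJ)/def2-SVP to M06-2X/6-311+G(d,p)//B3LYP-D3(BJ)/def2-SVP lowers the barrier, counted from the reactant at its lowest located minimum, by 4.8 kcal/mol. The two sides stand at a reaction energy in electronic energy between the separate, relaxed molecules of the two sides at M06-2X/6-311+G(d,p)//B3LYP-D3(BJ)/def2-SVP in the gas phase that comes to -19.6 kcal/mol.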